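The forecaster saw the structures of one step and the bonds that change in it, and none of the numbers of the calculation. The step as drawn is `COC(=O)C[C:1]#[N+:4][S-:5].[CH2:7]=[CH2:8]>>COC(=O)C[C:1]1=[N:4][S:5][CH2:8][CH2:7]1`. As drawn, from left to right, this step is a 1,3-dipolar cycloaddition of a nitrile sulfide to an alkene. Partner A is `COC(=O)C[C:1]#[N+:4][S-:5]`, which bears C1, N4 and S5, and partner B is `[CH2:7]=[CH2:8]`, which bears C7 and C8.

In partner A, C1 carries a methylene group that bears the ester group, and C1 is drawn with a triple bond to N4. N4 is bonded to S5, with a formal positive charge on N4 and a formal negative charge on S5. Partner B consists of C7 and C8, joined by a double bond. Two bonds form, C1-C7 and S5-C8. In the drawn product, C1-N4 is a double bond and C7-C8 is a single bond. The product `COC(=O)CC1=NSCC1` holds a five-membered ring.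

The forecaster reasoned that partner A would be a soft dipole with high-lying orbitals and a large polarisable sulfur end. It reasoned that the frontier orbital gap to partner B would be small, which would keep the barrier down. The forecaster judged that the saturated methylene group beside the ester would alter that barrier very slightly. The forecaster argued that a strongly exothermic closure of the ring should give an early, reactant-like transition state. The forecaster reasoned that the small size of carbon and the electrophilic character of C1 would make C1-C7 the shorter forming distance. The forecaster reasoned that the larger radius of sulfur and a weaker interaction at that end would leave S5-C8 the longer one.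

For the energies that now come into play, the level is ωB97X-D/def2-TZVP//B3LYP-D3(BJ)/def2-SVP in the gas phase and the energies are given in electronic energy, unless something else is named; a barrier is counted from the separated molecules. Keeping the structures of the saddle point and of the minima on both sides as B3LYP-D3(BJ)/def2-SVP gave them, the barrier in electronic energy above the separated molecules in the gas phase is 3.8 kcal/mol at B3LYP-D3(BJ)/def2-SVP, 3.6 kcal/mol at B3LYP-D3(BJ)/6-31G(d), 3.2 kcal/mol at PBE0-D3(BJ)/def2-SVP, 7.4 kcal/mol at ωB97X-D/def2-SVP and 9.0 kcal/mol at ωB97X-D/def2-TZVP. The blind forecast of 9.0 kcal/mol for the barrier in electronic energy above the separated molecules at ωB97X-D/def2-TZVP//B3LYP-D3(BJ)/def2-SVP in the gas phase is exactly the calculated value and counts as a hit. The step as a whole comes with a -53.5 kcal/mol reaction energy in electronic energy between the separate, relaxed molecules of the two sides at ωB97X-D/def2-TZVP//B3LYP-D3(BJ)/def2-SVP in the gas phase. Deforming the two molecules into their saddle-point shapes has a price, and here the electronic distortion energy of partner B at B3LYP-D3(BJ)/def2-SVP in the gas phase, 3.1 kcal/mol, is smaller than that of partner A, 13.3 kcal/mol. The attraction that meets this price comes to an electronic interaction energy of -12.5 kcal/mol between the two distorted partners at the transition state at B3LYP-D3(BJ)/def2-SVP in the gas phase.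

The geometry of the saddle point comes next. The optimised structure has a C1-C7 distance of 2.26 Å at the transition state. The forecast of 2.22 Å for C1-C7 is 0.04 Å shorter than the calculated value and counts as a hit. On the sulfur side, the same structure has an S5-C8 distance of 2.79 Å. The forecast of 2.50 Å for S5-C8 is 0.29 Å shorter than the calculated value. These two contacts end as bonds, with a C1-C7 distance of 1.52 Å at the product end of the path and an S5-C8 distance of 1.86 Å.

By bond order is meant the Wiberg bond order in the IAO basis, by charge the IAO charge, at B3LYP-D3(BJ)/def2-SVP. The new bonds appear at the saddle point with a C1-C7 bond order of 0.27 at the transition state and an S5-C8 bond order of 0.25. The two multiple bonds of the partners stand there with a C1-N4 bond order of 2.20 and a C7-C8 bond order of 1.71. Along the path the bonds change in one stage. C1-C7 stands at 27% of its change in bond order at the transition state, and S5-C8 stands at 25% of its change in bond order. C1-C7 and S5-C8 are about equally far along at the transition state, with a synchronicity of 0.97 at the transition state. The two forming bonds have made 26% of their change in bond order on average at the transition state. The blind forecast that the transition state would be early holds: the saddle point is early.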